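`C[C:8]([C:5](=O)[CH:4](C(N)=O)[CH3:3])=[CH2:6]`

Student: What happens in this step, and how far, and which way, is its barrier corrected?

Tutor: The ring of atoms in which the bonds change holds six atoms at the saddle point, H3, C3, C4, C5, C8 and C6, and the reaction as drawn is `C[C:8]([C:5](=O)[CH:4](C(N)=O)[CH3:3])=[CH2:6]>>NC(=O)[CH:4]=[CH2:3].C[C:8](=[C:5]=O)[CH3:6]`.

The class of this step gathers steps that start from one molecule, drawn from two public data sets and recomputed at one level, in each of which, as here, a carbon-hydrogen bond forms, a carbon-carbon bond breaks, a carbon-hydrogen bond breaks, two carbon-carbon single bonds become double bonds and a carbon-carbon double bond becomes a single bond.

Of a structure only the changing bonds, and which of them have an atom in common, decide on membership; 10 non-hydrogen atoms is the largest member's size.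

The reactant is a ketone, and its carbonyl carbon C5 bears an oxygen and two carbon neighbours. On one side stands C8, an alkene carbon that carries a methyl group and is doubly bonded to the methylene end C6, which has two hydrogens. On the other side stands C4, which carries one hydrogen, the primary amide group and the methyl carbon C3. C3 has three hydrogens, H3 among them.

In this step H3-C3 breaks, C6-H3 forms, and C5-C4 breaks, which leaves two molecules. C4-C3 rises to a double bond, and this gives acrylamide, where C4 bears the amide group and one hydrogen and C3 bears two hydrogens. C8-C5 rises to a double bond and C6-C8 drops to a single bond, and this gives dimethylketene, where C6 is now a methyl group, C8 bears two methyl groups, and C5 is bonded to C8 and its oxygen alone.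

B3LYP-D3(BJ)/def2-SVP, gas phase, for energies, geometries and harmonic frequencies alike; in this class one molecule passes through the saddle point, and both barriers count from the minimum at the reactant end of the path.

The energy that vibrations keep at absolute zero, the zero-point energy, differs between starting point and saddle point: that difference is added to the electronic barrier.

The electronic barrier of this step, 58.9 kcal/mol, becomes 54.3 kcal/mol with zero-point energy: the correction amounts to -4.6 kcal/mol.

41 steps counted for the class: a median correction of -4.3 kcal/mol, four in five between -5.2 kcal/mol and -3.6 kcal/mol; this step's correction lies inside that range.

With 4.3 kcal/mol taken off, the electronic barrier met the barrier with zero-point energy within 0.9 kcal/mol in at least four of five counted steps; the same serves for a further step of the class.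

Applied here the rule yields 54.6 kcal/mol, the calculation 54.3 kcal/mol; that leaves 0.3 kcal/mol, which is inside the margin.

How often such an estimate holds was counted on some computed cases of the class; for further cases it may hold less often.

With the geometries unchanged, a better level, ωB97M-V/def2-TZVP, gives this step an electronic barrier of 66.0 kcal/mol.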